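One group separates the two molecules compared here. Each is a four-membered ring holding one oxygen atom. In `C[C:8]1(C)[O:1][CH:4]=[C:7]1c1ccc(C#N)cc1` C7 bears a 4-cyanophenyl group, and in `C[C:8]1(C)[O:1][CH:4]=[C:7]1C(=O)C(F)(F)F` it bears a trifluoroacetyl group. The rest of the ring is identical: O1 is bonded to C4 and C8, C8 carries two methyl groups, C4 carries one hydrogen, and C4-C7 is the ring's double bond. The atom attached to C7 also differs, a ring carbon in the 4-cyanophenyl group and a carbonyl carbon in the trifluoroacetyl group. The step is a ring opening, drawn for the 4-cyanophenyl member as `C[C:8]1(C)[O:1][CH:4]=[C:7]1c1ccc(C#N)cc1>>C[C:8](C)=[C:7](c1ccc(C#N)cc1)[CH:4]=[O:1]`, and the trifluoroacetyl member is drawn in the same way. O1-C8 breaks. O1-C4 rises to a double bond, C7-C8 rises to a double bond, and C4-C7 drops to a single bond. The varied group stands on C7, an atom that keeps all its neighbours in this step. C7 is bonded to C8, one end of the breaking bond.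

What does a change at this position do to the height of the barrier? What charges sit at the two ends of O1-C8 at the transition state? Where does each member's step end?

The setting, unless another is named: electronic energy, ωB97M-V/def2-TZVP//B3LYP-D3(BJ)/def2-SVP, the gas phase; a barrier is measured from the reactant at its lowest located minimum. In the calculation, going from the trifluoroacetyl member to the 4-cyanophenyl member raises the barrier in electronic energy above the reactant at its lowest located minimum at ωB97M-V/def2-TZVP//B3LYP-D3(BJ)/def2-SVP in the gas phase by 5.3 kcal/mol, from 22.4 kcal/mol to 27.7 kcal/mol. For the same two structures, the barrier in electronic energy above the reactant at its lowest located minimum at B3LYP-D3(BJ)/def2-SVP in the gas phase for the 4-cyanophenyl member, 23.9 kcal/mol, is higher than that for the trifluoroacetyl member, 18.9 kcal/mol.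

Now the transition states. By bond order is meant the Wiberg bond order in the IAO basis, by charge the IAO charge, at B3LYP-D3(BJ)/def2-SVP. The transition state is late in both members. Beyond each saddle point lies the open-chain product, `CC(C)=C(C=O)c1ccc(C#N)cc1` for the 4-cyanophenyl member and `CC(C)=C(C=O)C(=O)C(F)(F)F` for the trifluoroacetyl member. For these two ring openings, the reaction energy in electronic energy between the reactant and the product, each at its lowest located minimum at ωB97M-V/def2-TZVP//B3LYP-D3(BJ)/def2-SVP in the gas phase for the 4-cyanophenyl member, -15.7 kcal/mol, is lower than that for the trifluoroacetyl member, -10.4 kcal/mol.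

Back at the transition state, the breaking bond O1-C8 has two ends to compare. O1 is the atom that departs from C8 and ends up as the aldehyde oxygen. At this atom, the charge on O1 at the transition state of the trifluoroacetyl member, -0.43 e, and that at the transition state of the 4-cyanophenyl member, -0.45 e, are about the same. C8 is the carbon that parts from O1 and sits beside the varied group on C7. At this carbon, the charge on C8 at the transition state of the 4-cyanophenyl member, 0.28 e, is more negative than that at the transition state of the trifluoroacetyl member, 0.32 e.

Does the charge on C8 go along with the barrier in this pair?

In this pair the lower barrier in electronic energy above the reactant at its lowest located minimum at ωB97M-V/def2-TZVP//B3LYP-D3(BJ)/def2-SVP in the gas phase goes with the more positive charge on C8 at the transition state.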